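Look at the two structures with me, `C[C@@](N)(O)C(N)(O)O` on the left and `C[C@](N)(O)C(N)(O)O` on the right. The forecaster thought at once of two hydroxyl groups on neighbouring carbons trading places. You can read the trade off the labelled reaction, `C[C@@:4](N)([OH:8])[C:1](N)(O)[OH:6]>>C[C@:4](N)([OH:6])[C:1](N)(O)[OH:8]`. The hydroxyl oxygen O6 sits on C1, and the hydroxyl oxygen O8 sits on C4. C1-O6 breaks and C4-O8 breaks. C4-O6 forms and C1-O8 forms. C4 carries a methyl group and an amino group, and C1 carries an amino group and a further hydroxyl group that stays where it is. What is different at the end? Only the configuration at C4.

Now follow the reasoning of somebody who has nothing but these drawings. The forecaster reasoned that both ends are the same compound apart from that configuration, so that no energy difference should push the saddle point toward either side. It therefore expected a central transition state, and it pictured both oxygens bridging the two carbons within one four-centre arrangement.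

How high would the climb be? The forecaster argued that stretching two carbon-oxygen bonds at once should be costly. It also thought that the lone pairs of the amino and hydroxyl groups would spread out the positive charge building on C1 and C4, and that the methyl group on C4 would help in the same way. On that reasoning the barrier was expected to come out below that of a hydrocarbon analogue.

And the distances? The forecaster expected the exchanging carbon-oxygen bonds to be stretched beyond a normal single bond while still bridging. It guessed that O6 would stand slightly farther from C1 than from C4, and it reasoned that this should come from the greater number of oxygens on C1.

That is the forecast; now to the computed saddle point, where the reacting atoms form a ring of four atoms. Start with O6 and the carbon it is leaving. In the starting minimum the optimised structure has C1-O6 measuring 1.39 Å at the reactant end of the path, and on top of the path you find C1-O6 measuring 1.97 Å at the transition state. The forecast of 2.00 Å for C1-O6 is 0.03 Å longer than the calculated value and counts as a hit. Where is O6 with respect to its new partner? The saddle point shows C4-O6 measuring 2.12 Å. For this second distance, the forecast of 1.95 Å for C4-O6 is 0.17 Å shorter than the calculated value. The guess that O6 would stand slightly farther from C1 than from C4 does not hold: it stands closer to C1. The other oxygen gives you the counterpart pair, C1-O8 measuring 1.97 Å and C4-O8 measuring 2.12 Å.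

Lengths tell you where the atoms are; how far has the bonding itself changed? A word on terms: by bond order is meant the Wiberg bond order in the IAO basis, by charge the IAO charge, at B3LYP-D3(BJ)/def2-SVP. On the side of the breaking bonds, C1-O6 has made 68% of its change in bond order at the transition state, and C4-O8 has made 79% of its change in bond order. On the side of the forming bonds, C1-O8 has made 32% of its change in bond order, and C4-O6 has made 21% of its change in bond order. Averaging over the ring, the four forming and breaking bonds have made 50% of their change in bond order on average. On the placement of the saddle point along the path, the blind forecast that the transition state would be central holds: this is a central transition state.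

You may also ask what happens to the oxygens while they are between carbons. O6 goes from -0.54 e on O6 at the reactant end of the path to -0.77 e on O6 at the transition state. C1 goes from 0.47 e on C1 at the reactant end of the path to 0.50 e on C1 at the transition state.

Now the energies, and you need the convention before any of them: what follows is electronic energy at ωB97M-V/def2-TZVP on geometries from B3LYP-D3(BJ)/def2-SVP in the gas phase wherever nothing else is named, with each barrier counted from the minimum at the reactant end of the path. The two ends of the path are separated by a reaction energy of 0.0 kcal/mol in electronic energy between the minima at the two ends of the path at ωB97M-V/def2-TZVP//B3LYP-D3(BJ)/def2-SVP in the gas phase. How high is the top? One functional yields an 87.9 kcal/mol barrier in electronic energy above the minimum at the reactant end of the path at M06-2X/def2-TZVP//B3LYP-D3(BJ)/def2-SVP in the gas phase. The value to write down in your notes is an 82.5 kcal/mol barrier in electronic energy above the minimum at the reactant end of the path at ωB97M-V/def2-TZVP//B3LYP-D3(BJ)/def2-SVP in the gas phase. The blind forecast of 40.0 kcal/mol for the barrier in electronic energy above the minimum at the reactant end of the path at ωB97M-V/def2-TZVP//B3LYP-D3(BJ)/def2-SVP in the gas phase lies 42.5 kcal/mol under the calculated value.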